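In the reaction as drawn, `Cl[C:3]#[N+:8][N-:2]c1ccccc1.N#Cc1cccc([C:6]#[CH:1])c1>>N#Cc1cccc(-[c:6]2[n:2](-c3ccccc3)[n:8][c:3](Cl)[cH:1]2)c1`, a chlorine atom sits on C3 and a phenyl ring on N2, while the alkyne partner has a hydrogen on its terminal carbon C1 and a substituted benzene ring on C6. The step drawn here, read from left to right, is a 1,3-dipolar cycloaddition of a nitrile imine to an alkyne.

The left side holds two molecules. In `Cl[C:3]#[N+:8][N-:2]c1ccccc1`, C3 is joined by a triple bond to N8, which carries the formal positive charge, and N8 is joined by a single bond to N2, which carries the formal negative charge. The second molecule, `[CH:1]#[C:6]c1cccc(C#N)c1`, is a benzene ring with a cyano group meta to the ethynyl group, and C6 of that ethynyl group is the carbon attached to the ring. The right side holds one molecule, `N#Cc1cccc(-[c:6]2[cH:1][c:3](Cl)[n:8][n:2]2-c2ccccc2)c1`, a pyrazole with no formal charge on any atom. Its five-membered ring takes N2, N8 and C3 from the chain and C1 and C6 from the alkyne, and runs in the order N2, N8, C3, C1, C6. Two bonds are new on the product side: C3-C1 links the chlorine-bearing carbon to the hydrogen-bearing alkyne carbon, and N2-C6 links the phenyl-bearing nitrogen to the alkyne carbon that holds the benzene ring. No bond between the labelled atoms is gone from the drawing. In one Kekulé form of the product, C3-N8 and C1-C6, each drawn triple on the left, are double bonds of the ring.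

By reaction energy is meant the difference between the separate, relaxed molecules of the two sides; both levels are run on one set of geometries, from B3LYP-D3(BJ)/def2-SVP; all energies are electronic energies in the gas phase. This step's reaction energy is -110.9 kcal/mol at M06-2X/def2-TZVP and -116.2 kcal/mol at ωB97M-V/def2-TZVP; that is a shift of -5.3 kcal/mol. Within the class, over 384 counted steps, the same change of level shifts the reaction energy by -4.0 kcal/mol in the median, by -5.1 kcal/mol to -3.1 kcal/mol in eight of ten; this step is among those counted and lies under that span. On a further step of the class, the class's rule gives that step's reaction energy at ωB97M-V/def2-TZVP as the one at M06-2X/def2-TZVP less 4.0 kcal/mol, allowing 1.1 kcal/mol, as far as that span reaches from the median; the margin tells how well the one level can stand in for the other in this class, not how accurate either is. This step by the rule: -110.9 kcal/mol less 4.0 kcal/mol comes to -114.9 kcal/mol, where ωB97M-V/def2-TZVP gives -116.2 kcal/mol, a gap of 1.3 kcal/mol, outside the margin.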